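What barrier and what reaction energy does this step have, and how far do these numbers differ from one level of theory to the next?

The reaction as drawn is `CO[B:5](OC)[CH2:1]/[CH:7]=[CH:6]\C.C=C[CH:8]=[O:3]>>C=C[C@H:8]([C@H:6](C)[CH:7]=[CH2:1])[O:3][B:5](OC)OC`. Boron B5 carries two methoxy groups and is bonded to the methylene end C1; C1 is bonded to C7, C7 is double-bonded to C6, and C6 carries a methyl group. In the other molecule, C8 is the aldehyde carbon, double-bonded to O3 and carrying a vinyl group. Reading the two sides against each other, C6-C8 forms and B5-O3 forms, while C1-B5 breaks. In the same step C7-C1 rises to a double bond, C6-C7 drops to a single bond, and O3-C8 drops to a single bond. As drawn, from left to right, this step is an allylboration of an aldehyde.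

At the saddle point the reacting atoms B5, C1, C7, C6, C8 and O3 form a ring of six atoms, with the shape of a boat. The saddle point and the minima on both sides were optimised at B3LYP-D3(BJ)/def2-SVP, and every other level below is a single point on those geometries. How high is the barrier at the level of the geometries, and what is the reaction energy there? What does each single point give for these two quantities, and what shift separates its barrier from that starting value?

Energies are given in electronic energy at B3LYP-D3(BJ)/def2-SVP in the gas phase, unless something else is named, and a barrier is counted from the separated molecules. The calculation finds a barrier in electronic energy above the separated molecules at B3LYP-D3(BJ)/def2-SVP in the gas phase that comes to 6.2 kcal/mol. For the two sides of the step, it has a -40.5 kcal/mol reaction energy in electronic energy between the separate, relaxed molecules of the two sides at B3LYP-D3(BJ)/def2-SVP in the gas phase.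

What does B3LYP/def2-SVP give? The saddle point now stands at a barrier in electronic energy above the separated molecules at B3LYP/def2-SVP//B3LYP-D3(BJ)/def2-SVP in the gas phase that comes to 15.9 kcal/mol. The step comes with a -34.6 kcal/mol reaction energy in electronic energy between the separate, relaxed molecules of the two sides at B3LYP/def2-SVP//B3LYP-D3(BJ)/def2-SVP in the gas phase. In electronic energy in the gas phase, the change from B3LYP-D3(BJ)/def2-SVP to B3LYP/def2-SVP//B3LYP-D3(BJ)/def2-SVP raises the barrier, counted from the separated molecules, by 9.7 kcal/mol.

Next comes another functional with the same basis set. Here the step has a barrier in electronic energy above the separated molecules at PBE0-D3(BJ)/def2-SVP//B3LYP-D3(BJ)/def2-SVP in the gas phase that comes to 4.4 kcal/mol. Its two sides are separated by a -43.3 kcal/mol reaction energy in electronic energy between the separate, relaxed molecules of the two sides at PBE0-D3(BJ)/def2-SVP//B3LYP-D3(BJ)/def2-SVP in the gas phase. In electronic energy in the gas phase, the change from B3LYP-D3(BJ)/def2-SVP to PBE0-D3(BJ)/def2-SVP//B3LYP-D3(BJ)/def2-SVP lowers the barrier, counted from the separated molecules, by 1.8 kcal/mol.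

The next single point changes only the basis set. The saddle point then lies at a barrier in electronic energy above the separated molecules at PBE0-D3(BJ)/def2-TZVP//B3LYP-D3(BJ)/def2-SVP in the gas phase that comes to 9.6 kcal/mol. The two sides show a -39.2 kcal/mol reaction energy in electronic energy between the separate, relaxed molecules of the two sides at PBE0-D3(BJ)/def2-TZVP//B3LYP-D3(BJ)/def2-SVP in the gas phase. In electronic energy in the gas phase, the change from B3LYP-D3(BJ)/def2-SVP to PBE0-D3(BJ)/def2-TZVP//B3LYP-D3(BJ)/def2-SVP raises the barrier, counted from the separated molecules, by 3.5 kcal/mol.

Another functional and another basis set come next. The computed step has a barrier in electronic energy above the separated molecules at M06-2X/6-31G(d)//B3LYP-D3(BJ)/def2-SVP in the gas phase that comes to 7.7 kcal/mol. Beside it stands a -45.2 kcal/mol reaction energy in electronic energy between the separate, relaxed molecules of the two sides at M06-2X/6-31G(d)//B3LYP-D3(BJ)/def2-SVP in the gas phase. In electronic energy in the gas phase, the change from B3LYP-D3(BJ)/def2-SVP to M06-2X/6-31G(d)//B3LYP-D3(BJ)/def2-SVP raises the barrier, counted from the separated molecules, by 1.5 kcal/mol.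

One single point remains. The calculation here arrives at a barrier in electronic energy above the separated molecules at ωB97X-D/def2-TZVP//B3LYP-D3(BJ)/def2-SVP in the gas phase that comes to 17.4 kcal/mol. The step carries a -37.5 kcal/mol reaction energy in electronic energy between the separate, relaxed molecules of the two sides at ωB97X-D/def2-TZVP//B3LYP-D3(BJ)/def2-SVP in the gas phase. In electronic energy in the gas phase, the change from B3LYP-D3(BJ)/def2-SVP to ωB97X-D/def2-TZVP//B3LYP-D3(BJ)/def2-SVP raises the barrier, counted from the separated molecules, by 11.2 kcal/mol.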